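`CC(C)(C)[N:9]=[N+:8]=[N-:2].C[C:4]#[C:1]Br`

Start with the bonds, class. On one path N9-C1 forms and N2-C4 forms. On the other, N9-C4 forms and N2-C1 forms. That is the whole fork, and you can read it off the drawings.

Here are the two starting molecules: the azide `CC(C)(C)[N:9]=[N+:8]=[N-:2]` and the alkyne `C[C:4]#[C:1]Br`. N9 carries the tert-butyl group, N8 is the middle nitrogen with the formal positive charge, and N2 is the terminal nitrogen with the formal negative charge. On the alkyne, C1 carries the bromine and C4 carries the methyl group. Either way a triazole ring of five atoms closes, made of N9, N8, N2 and the two alkyne carbons.

What separates the paths? Only the way the alkyne is turned. With the bromo-bearing carbon at the substituted nitrogen you get `Cc1nnn(C(C)(C)C)c1Br`, where the bromine stands next to the tert-butyl group. With the bromo-bearing carbon at the terminal nitrogen you get `Cc1c(Br)nnn1C(C)(C)C`, where the methyl group stands next to it.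

Now put the open questions to yourself. How far have the new bonds come at each saddle point? Does one of the two new bonds run ahead of its partner? How high is each barrier, and how wide is the gap between them?

A word on the measure: by bond order is meant the Wiberg bond order in the IAO basis, at B3LYP-D3(BJ)/def2-SVP.

Take the path with the bromo-bearing carbon at the substituted nitrogen. The reacting atoms form a ring of five atoms at its transition state. There, N9-C1 has covered 21% of the way to its product bond order at the transition state of the bromo-bearing carbon at substituted nitrogen path, and N2-C4 has covered 22% of the way to its product bond order. Which bond is further along? In the calculation, N2-C4 and N9-C1 are about equally far along at the transition state of the bromo-bearing carbon at substituted nitrogen path. The same saddle point shows a synchronicity of 0.98 at the transition state of the bromo-bearing carbon at substituted nitrogen path.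

Turn the alkyne round, to the bromo-bearing carbon at the terminal nitrogen. Again there is a ring of five reacting atoms. This time N9-C4 has covered 20% of the way to its product bond order at the transition state of the bromo-bearing carbon at terminal nitrogen path, and N2-C1 has covered 23% of the way to its product bond order. The computed bond orders say that at the transition state of the bromo-bearing carbon at terminal nitrogen path, N2-C1 and N9-C4 are about equally far along. This saddle point has a synchronicity of 0.93 at the transition state of the bromo-bearing carbon at terminal nitrogen path.

Set the two side by side: the mean share of their change in bond order that the two forming bonds have made at the transition state of the bromo-bearing carbon at terminal nitrogen path, 22%, and that at the transition state of the bromo-bearing carbon at substituted nitrogen path, 22%, are about the same. Where on the way do these saddle points lie? By the computed structures, the transition state is early in both paths.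

Now the energies, and the convention comes with them: barriers are counted from the separated molecules; unless something else is named they are given in electronic energy, in the gas phase, at ωB97M-V/def2-TZVP//B3LYP-D3(BJ)/def2-SVP.

How high are the barriers? The calculation finds that the barrier in electronic energy above the separated molecules at ωB97M-V/def2-TZVP//B3LYP-D3(BJ)/def2-SVP in the gas phase on the bromo-bearing carbon at terminal nitrogen path, 22.8 kcal/mol, and that on the bromo-bearing carbon at substituted nitrogen path, 22.1 kcal/mol, are about the same. As for the gap, the barrier in electronic energy above the separated molecules at ωB97M-V/def2-TZVP//B3LYP-D3(BJ)/def2-SVP in the gas phase of the bromo-bearing carbon at substituted nitrogen path and that of the bromo-bearing carbon at terminal nitrogen path lie 0.7 kcal/mol apart, which counts as about the same.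

The verdict on the fork is this: the bromo-bearing carbon at substituted nitrogen path and the bromo-bearing carbon at terminal nitrogen path lie too close to name a winner.

And what do the two triazoles give back? On the product side, the reaction energy in electronic energy between the separate, relaxed molecules of the two sides at ωB97M-V/def2-TZVP//B3LYP-D3(BJ)/def2-SVP in the gas phase on the bromo-bearing carbon at terminal nitrogen path, -74.9 kcal/mol, and that on the bromo-bearing carbon at substituted nitrogen path, -73.9 kcal/mol, are about the same.

One thing remains for you to look at, the level of the geometries themselves, where the barrier in electronic energy above the separated molecules at B3LYP-D3(BJ)/def2-SVP in the gas phase on the bromo-bearing carbon at substituted nitrogen path, 16.3 kcal/mol, is lower than that on the bromo-bearing carbon at terminal nitrogen path, 17.6 kcal/mol.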